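`O=C1CC[N+:6](=[CH2:8])[N-:3]1.O=C(C(F)(F)F)[CH:1]=[CH2:4]>>O=C1CC[N:6]2[CH2:8][C@H:1](C(=O)C(F)(F)F)[CH2:4][N:3]12`

`O=C1CC[N+:6](=[CH2:8])[N-:3]1.C[CH:1]=[CH2:4]>>C[C@@H:1]1[CH2:8][N:6]2CCC(=O)[N:3]2[CH2:4]1`

The pair shown is made of two reactions of a single class: each time, from left to right as drawn, a 1,3-dipolar cycloaddition of an azomethine imine to an alkene.

The single change between the two reactions is one group: a trifluoroacetyl group in the trifluoroacetyl member, a methyl group in the methyl member. The left-hand side of each member holds the same azomethine imine, a five-membered ring with two adjacent nitrogen atoms and one ring carbonyl group. In it N6 bears a positive formal charge and a double bond to the exocyclic methylene carbon C8, while N3 bears a negative formal charge and is bonded to the carbonyl carbon. Beside this molecule stands the alkene, with the double bond C1-C4, whose end C4 is a methylene carbon. The right-hand side of each member holds a single molecule, a bicycle of two five-membered rings that share a nitrogen-nitrogen bond. C8-C1 forms and N3-C4 forms. C8-N6 drops to a single bond, and C1-C4 drops to a single bond. The formal charges on N6 and N3 are gone, and the new ring runs through N6, C8, C1, C4 and N3. The changed group stands directly on C1, an atom whose bonds change: on the left-hand side on a carbon of the alkene, on the right-hand side on the ring carbon between C8 and C4. In the trifluoroacetyl member its carbonyl carbon is the atom bonded to C1, and the three fluorine atoms lie further off.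

The four reaction energies are electronic energies, computed for the gas phase; lower means more negative or less positive, and a lower member is named only where the two differ by more than 1.0 kcal/mol; at neither level is a structure relaxed again: reactants and products stand as optimised at B3LYP-D3(BJ)/def2-SVP; either member's reaction energy is a difference between the separate, relaxed molecules of the two sides: right-hand side less left-hand side.

The trifluoroacetyl member has a reaction energy of -41.7 kcal/mol at B3LYP-D3(BJ)/def2-SVP, the methyl member one of -42.2 kcal/mol; the two differ by 0.5 kcal/mol: too close to call.

The reaction energies at B3LYP-D3(BJ)/def2-TZVP are -32.3 kcal/mol (the trifluoroacetyl member) and -33.9 kcal/mol (the methyl member), so that the methyl member lies 1.6 kcal/mol lower.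

The difference, the methyl member's reaction energy less the trifluoroacetyl member's, is itself a reaction energy: that of a formal exchange, the methyl member's reaction run forwards and the trifluoroacetyl member's run backwards.

The shifts from B3LYP-D3(BJ)/def2-SVP to B3LYP-D3(BJ)/def2-TZVP are +9.4 kcal/mol (the trifluoroacetyl member) and +8.3 kcal/mol (the methyl member); that takes the difference from -0.5 kcal/mol to -1.6 kcal/mol: a change of 1.1 kcal/mol.

The count for this class covers 288 pairs built from 303 reactions: one reaction energy shifts by 8.8 kcal/mol and a pair's difference by 0.5 kcal/mol (median sizes); in eight pairs out of ten the difference changes by 1.1 kcal/mol at most; a lower member can be named at B3LYP-D3(BJ)/def2-SVP in 200 pairs: at B3LYP-D3(BJ)/def2-TZVP the same member is lower in 179, the other in none, and the call is too close in 21; this pair is one of the pairs counted for the class.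

If a pair is a new one of this class, no correction is applied: the difference at B3LYP-D3(BJ)/def2-SVP is taken over at B3LYP-D3(BJ)/def2-TZVP, and eight times out of ten that misses by 1.1 kcal/mol or less; the ranking is kept in 179 of 200 ranked pairs; single reaction energies are shifted at least twice as much, 8.8 kcal/mol against 0.5 kcal/mol in the median; what is measured is the change of level, not the error of either level.

This pair's own difference changes by 1.1 kcal/mol between the two settings, within the rule's 1.1 kcal/mol; and a ranking is possible at B3LYP-D3(BJ)/def2-TZVP (the methyl member lower) but not at B3LYP-D3(BJ)/def2-SVP.

How often such an estimate holds was counted on some computed cases of the class; for further cases it may hold less often.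

B3LYP-D3(BJ)/def2-TZVP puts the reaction energies too high: on the same geometries ωB97M-V/def2-TZVP gives -44.2 kcal/mol for the trifluoroacetyl member and -44.5 kcal/mol for the methyl member. By those values the two reaction energies are too close to rank.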